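Give the molecules on both sides of the step `C[C@@:7]1(c2ccc(Cl)cc2)[CH:8]=[CH:6][CH2:3][S:9]1(=O)=O>>C/[C:7](c1ccc(Cl)cc1)=[CH:8]\[CH:6]=[CH2:3].O=[S:9]=O` and the bonds that change in it.

C7, one reacting carbon, carries a methyl group and a para-chlorophenyl group; C3, the other reacting carbon, is a methylene carbon; S9, bonded to both, carries two oxygens. As drawn, from left to right, this step is a cheletropic loss of sulfur dioxide from a 3-sulfolene to a diene.

The reactant `C[C@@:7]1(c2ccc(Cl)cc2)[CH:8]=[CH:6][CH2:3][S:9]1(=O)=O` is a five-membered ring of one sulfur and four carbons. C7 has no hydrogen and C3 has two, so the two bonds to S9 end at unlike carbons. The product side holds two molecules: the open-chain diene `[CH2:3]=[CH:6]/[CH:8]=[C:7](\C)c1ccc(Cl)cc1`, whose four-carbon chain runs from C7 through C8 and C6 to C3, and sulfur dioxide `O=[S:9]=O`, which contains S9.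

C7-S9 breaks and C3-S9 breaks, which opens the ring and frees S9 from carbon. The drawing has no new bond between atoms that are unbonded in the reactant. C7-C8 rises to a double bond, C6-C3 rises to a double bond, and C8-C6 drops to a single bond.

The stereocentre drawn at C7 in the reactant is gone on the product side, where C7 is a carbon of a double bond. The drawing fixes the geometry of that double bond in the diene: the methyl group stands cis to C6 and the para-chlorophenyl group trans to it. C3 is the terminal methylene end of the diene.

The class is one in which one molecule becomes two; geometries, harmonic frequencies and energies are all computed at B3LYP-D3(BJ)/def2-SVP in the gas phase; both reaction energies are differences between the separate, relaxed molecules of the two sides, product side less reactant side; each species counts as an ideal gas at 1 atm, 298.15 K. This step's reaction energy is 6.1 kcal/mol in electronic energy and -10.9 kcal/mol in free energy: a correction of -17.0 kcal/mol. -14.9 kcal/mol is the entropy term by itself: splitting one molecule into two trades vibration for translation and rotation; the remaining -2.1 kcal/mol of the correction comes from zero-point energy and thermal enthalpy. Over all 8,144 computed steps in which one molecule becomes two, whatever their class, none larger than 24 non-hydrogen atoms, the median of the corrections is -15.1 kcal/mol and four in five fall between -17.1 kcal/mol and -13.3 kcal/mol; so a step of no known class is estimated by its electronic reaction energy less 15.1 kcal/mol, with 2.0 kcal/mol as the margin. The margin is too narrow for some kinds of splitting, though, which take off about 18 kcal/mol. For the 493 steps counted in this class alone the correction has a median of -16.5 kcal/mol and spans -17.4 kcal/mol to -15.9 kcal/mol in four cases of five; this step lies inside that range. The class's rule gives a further step's reaction energy in free energy as its electronic reaction energy less 16.5 kcal/mol, give or take 0.9 kcal/mol (how far that range reaches from its median); both margins are on the correction between the two kinds of energy, neither on the level's own error. On this step, by the count of molecules alone, 6.1 kcal/mol less 15.1 kcal/mol gives -9.0 kcal/mol, 1.9 kcal/mol from the computed -10.9 kcal/mol: inside the count's margin of 2.0 kcal/mol. By the class's median, 6.1 kcal/mol less 16.5 kcal/mol, the estimate for this step is -10.4 kcal/mol: a gap of 0.5 kcal/mol to the computed -10.9 kcal/mol, inside the class's margin of 0.9 kcal/mol; on this step the class's rule is the closer of the two. With the geometries unchanged, a better level, ωB97M-V/def2-TZVP, gives this step an electronic reaction energy of +14.3 kcal/mol.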